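Let us start with what is on the board. Our reactant is `Clc1ccc([C@H:6]([CH2:2][CH:4]=[CH2:3])[CH:9]=[CH2:5])cc1`, and the product we want to reach is `Clc1ccc(/[CH:6]=[CH:9]\[CH2:5][CH2:3][CH:4]=[CH2:2])cc1`. C6 is the carbon that carries the para-chlorophenyl ring. It also carries one hydrogen, the methylene C2 and the vinyl group made of C9 and C5. From C2 we go on to C4 and then to the terminal methylene C3. So we have two terminal alkenes joined through the C2-C6 single bond, and six carbons that can be traced round in a loop: C6, C9, C5, C3, C4, C2.

What has to happen is plain from the two drawings. C2-C6 breaks. C3-C5 forms between the two terminal methylene carbons. C4-C2 rises to a double bond, and C6-C9 rises to a double bond. C3-C4 drops to a single bond, and C9-C5 drops to a single bond. In the product the aryl ring sits directly on the new alkene carbon C6. At the transition state the reacting atoms form a ring of six atoms, a chair.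

Before we look at any number, we retell what a forecaster made of the structures alone. The forecaster reasoned that the aryl ring becomes conjugated with the new double bond in the product. It reasoned that this gain should make the reaction release energy, so the transition state would be early. The forecaster argued that an aryl group on C6 would stabilise the character building up there as the old bond stretches, so C2-C6 should change before C3-C5. The forecaster thought that the same stabilisation would bring the barrier somewhat under that of an unsubstituted chair of this kind. The forecaster pictured the two bond changes as coupled in one motion, so the path would run in one stage.

Now we walk along the path, and we need our conventions up on the board: the level is B3LYP-D3(BJ)/def2-SVP in the gas phase and the energies are given in electronic energy, unless something else is named; a barrier is counted from the minimum at the reactant end of the path. For the bonds, bond orders are Wiberg bond orders in the IAO basis and charges are IAO charges.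

We look at the reactant end and ask where the two terminal carbons and the old single bond stand there: 3% into the stretch of the path in which the bonds change, the electronic energy at B3LYP-D3(BJ)/def2-SVP in the gas phase stands at 12.1 kcal/mol above the minimum at the reactant end of the path; C3-C5 is 2.65 Å long (bond order 0.05), C2-C6 is 1.61 Å long (0.91).

Next we want the top of the climb. How high is it? The path itself shows a barrier in electronic energy above the minimum at the reactant end of the path at B3LYP-D3(BJ)/def2-SVP in the gas phase that comes to 31.3 kcal/mol. On the same geometries, a second level yields a barrier in electronic energy above the minimum at the reactant end of the path at ωB97M-V/def2-TZVP//B3LYP-D3(BJ)/def2-SVP in the gas phase that comes to 38.5 kcal/mol. On the height, then, the blind forecast of 31.0 kcal/mol for the barrier in electronic energy above the minimum at the reactant end of the path at B3LYP-D3(BJ)/def2-SVP in the gas phase lies 0.3 kcal/mol under the calculated value and counts as a hit.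

Where along the stretch does that top sit? In the calculation, the transition state comes at 50% of the stretch of the path in which the bonds change. The blind forecast that the transition state would be early does not hold: judged by how far the bond changes have come, the transition state is central.

What about the sequence of the two sigma bonds? For the old bond, C2-C6 is half changed at 46% of the stretch of the path in which the bonds change, and for the new one, C3-C5 is half changed at 56% of that stretch. As to which goes when, the blind forecast that C2-C6 would change before C3-C5 along the path has the numbers leaning in its favour: they put C2-C6 ahead, though not by enough on every measure for a firm call.

Concerning the shape of the profile, the forecast that the path would run in one stage holds: the path has a single stage.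

Finally we go to the product end and look at the same two distances once again: 99% into the stretch of the path in which the bonds change, the electronic energy at B3LYP-D3(BJ)/def2-SVP in the gas phase stands at 8.2 kcal/mol above the minimum at the reactant end of the path; C3-C5 is 1.60 Å long (bond order 0.93), C2-C6 is 2.63 Å long (0.04).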